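This case begins with what a forecaster could see: the structures of the partners and the product, the bonds that change, the level, the medium and what was asked. It could see no number of the calculation. The step as drawn is `FC(F)[C:1]#[N+:3][S-:5].CC[CH:2]=[C:8](C)C>>CC[C@@H:2]1[S:5][N:3]=[C:1](C(F)F)[C:8]1(C)C`. The step drawn here, read from left to right, is a 1,3-dipolar cycloaddition of a nitrile sulfide to an alkene. Partner A is `FC(F)[C:1]#[N+:3][S-:5]`, which bears C1, N3 and S5, and partner B is `CC[CH:2]=[C:8](C)C`, which bears C2 and C8.

The drawing can be read directly. C1 carries the difluoromethyl group and is triply bonded to N3, and N3 is bonded to S5. N3 bears the positive formal charge and S5 the negative one. In the other molecule, C8 bears two methyl groups and C2 bears an ethyl group and a hydrogen. C1-C8 forms, joining the carbon end of partner A to the alkene carbon with the two methyl groups. S5-C2 forms, joining the sulfur to the alkene carbon with the ethyl group. C8-C2 drops to a single bond, and C1-N3 drops from a triple to a double bond. The product holds a five-membered ring of three carbons, one nitrogen and one sulfur.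

The forecaster reasoned that the difluoromethyl group would lower the acceptor orbital of partner A. It reasoned that the ethyl group and the methyl groups would make partner B electron-rich. That electronic match should lower the barrier, and the substitution building at C8 should raise it. The forecaster inferred one figure for the barrier above the complex from these two effects. For the geometry, the forecaster argued that the two methyl groups on C8 would hold C1 back somewhat. Sulfur was thought to reach C2 easily, and the two forming bonds should end up comparably advanced. The forecaster reasoned that the larger sulfur atom would give S5-C2 the longer partial bond in absolute terms, even at a similar degree of formation. The forecaster judged partner A to be a reactive, high-energy dipole and the addition to be strongly exothermic. It concluded that the transition state should lie early on the path, with only a fraction of the new bonding established.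

Between the frontier orbitals of the two partners, the gap from the HOMO of partner A to the LUMO of partner B at B3LYP-D3(BJ)/def2-SVP, 7.3 eV, is larger than the gap from the HOMO of partner B to the LUMO of partner A at B3LYP-D3(BJ)/def2-SVP, 4.9 eV. In the calculation, along the path the bonds change in one stage. The optimised saddle point has C1-C8 measuring 2.28 Å at the transition state. The forecast of 2.30 Å for C1-C8 came out 0.02 Å too long, which counts as a hit. At the sulfur end, the same structure shows S5-C2 measuring 2.91 Å. The forecast of 2.52 Å for S5-C2 came out 0.39 Å too short. The closed ring has C1-C8 measuring 1.53 Å at the product end of the path and S5-C2 measuring 1.87 Å.

For the question of how far the bonds have travelled, by bond order is meant the Wiberg bond order in the IAO basis, by charge the IAO charge, at B3LYP-D3(BJ)/def2-SVP. The saddle point carries a C1-C8 bond order of 0.26 at the transition state and an S5-C2 bond order of 0.21. Among the bonds already present in the partners, it has a C1-N3 bond order of 2.14 and a C8-C2 bond order of 1.59. C1-C8 has made 27% of its change in bond order, and S5-C2 has made 22% of its change in bond order. On average the two forming bonds stand at 24% of their change in bond order. The blind forecast that the transition state would be early holds: the transition state is early.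

The energies remain. Barriers are counted from the complex of the two partners; unless something else is named they are given in electronic energy, in the gas phase, at ωB97M-V/def2-TZVP//B3LYP-D3(BJ)/def2-SVP. For the overall step the calculation arrives at a reaction energy in electronic energy between the minima at the two ends of the path at ωB97M-V/def2-TZVP//B3LYP-D3(BJ)/def2-SVP in the gas phase that comes to -55.4 kcal/mol. Now the climb to the saddle point. Keeping the structures of the saddle point and of the minima on both sides as B3LYP-D3(BJ)/def2-SVP gave them, the barrier in electronic energy above the complex of the two partners in the gas phase is 10.2 kcal/mol at B3LYP-D3(BJ)/def2-SVP, 11.1 kcal/mol at B3LYP-D3(BJ)/def2-TZVP, 14.5 kcal/mol at M06-2X/def2-TZVP, 13.8 kcal/mol at ωB97X-D/6-311+G(d,p) and 13.7 kcal/mol at ωB97M-V/def2-TZVP. The blind forecast of 13.0 kcal/mol for the barrier in electronic energy above the complex of the two partners at ωB97M-V/def2-TZVP//B3LYP-D3(BJ)/def2-SVP in the gas phase came out 0.7 kcal/mol too low, which counts as a hit.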